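Student: Which bonds are made and broken in `[CH:2]#[N+:5][CH2-:1].N#C[C:9]1=[CH:6]CCC1>>N#C[C@:9]12CCC[C@H:6]1[CH2:1][N:5]=[CH:2]2`, and what barrier do I allow for on a next step like this one?

Tutor: Two bonds have to be made, C2-C9 and C1-C6, and C9-C6 drops to a single bond. The step drawn here, read from left to right, is a 1,3-dipolar cycloaddition of a nitrile ylide to an alkene. Take the two molecules one at a time. The nitrile ylide `[CH:2]#[N+:5][CH2-:1]` is a chain of three heavy atoms. C2 carries one hydrogen and is joined to N5 by a triple bond. N5 bears a formal positive charge and is joined by a single bond to C1, a methylene end with a formal negative charge. The alkene `N#C[C:9]1=[CH:6]CCC1` is a five-membered carbon ring with one double bond, between C9 and C6. C9 bears the cyano group and has no hydrogen, while C6 bears one hydrogen. The other three ring atoms are methylene groups, and none of their bonds changes. The pairing joins C2, the ylide end with the hydrogen, to C9, the carbon with the cyano group, and it joins the methylene end C1 to C6. New in the product `N#C[C@@:9]12[CH:2]=[N:5][CH2:1][C@@H:6]1CCC2` is a five-membered ring of C2, N5, C1, C6 and C9, fused to the original carbon ring along C9-C6. The triple bond at N5 has become a double bond to C2, and both formal charges are gone. C9 now has four carbon neighbours, one of them the cyano carbon, and C6 bears C1 along with its hydrogen. Both are stereocentres as drawn.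

Counted from the separated molecules: electronic energies, gas phase, geometries from B3LYP-D3(BJ)/def2-SVP throughout. From B3LYP-D3(BJ)/def2-SVP to B3LYP-D3(BJ)/def2-TZVP this step's barrier goes from 2.5 kcal/mol to 4.5 kcal/mol: by +2.0 kcal/mol. That move has a median of +1.8 kcal/mol in its class (104 steps computed alike) and runs from +1.4 kcal/mol to +2.2 kcal/mol in eight of ten: this step lies inside that span. What to allow for on a next step of this class computed alike: 0.4 kcal/mol around the barrier at B3LYP-D3(BJ)/def2-SVP with the class's median added, as in eight of ten or more of these steps. On this step itself 2.5 kcal/mol with the median added gives 4.3 kcal/mol, 0.2 kcal/mol from the 4.5 kcal/mol at B3LYP-D3(BJ)/def2-TZVP: within that allowance; with nothing added the two barriers lie 2.0 kcal/mol apart; this step is one of the 104 steps counted.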